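The groups at the reacting atoms can be read off the drawing: `C[S@:6](=[O:2])[S:8][CH2:4]c1cccc(C#N)c1>>C[S:6][OH:2].N#Cc1cccc([CH:4]=[S:8])c1`. The step drawn here, read from left to right, is a syn elimination of a thiosulfinate over five centres, giving a thiocarbonyl compound and a sulfenic acid. The reactant is a thiosulfinate. S6 carries a methyl group, a double bond to O2 and a single bond to S8, and it is drawn with a defined configuration. S8 links S6 to C4. C4 is a methylene carbon that bears H4, a second hydrogen and a benzene ring, and that ring has a cyano group meta to C4. H4 is the hydrogen that passes: the H4-C4 bond breaks and the H4-O2 bond forms. The S8-S6 bond breaks, and the one molecule becomes two. The S6-O2 bond drops to a single bond, and the C4-S8 bond rises to a double bond. One product, `C[S:6][OH:2]`, is the sulfenic acid: S6 bears the methyl group and O2, and O2 bears the former H4. The other, `N#Cc1cccc([CH:4]=[S:8])c1`, is the thiocarbonyl compound: C4 bears the second hydrogen and the benzene ring with its cyano group, and S8 is a terminal sulfur. The structures are the gas-phase ones throughout, and a solvent model is laid on them in single-point calculations; every barrier here is an electronic energy at B3LYP-D3(BJ)/def2-SVP; each barrier stands above the reactant at its lowest located minimum. From the gas phase to a conductor-like polarizable continuum model of acetonitrile this step's barrier goes from 15.0 kcal/mol to 15.4 kcal/mol; the shift with the change of medium is +0.4 kcal/mol. Taking the 89 counted steps of the class together, this change of medium moves the barrier by +0.9 kcal/mol in the median; +0.1 kcal/mol to +1.5 kcal/mol covers eight of ten steps; this step belongs to those counted and lies within that span. If a further step of this class is in question, the barrier in the conductor-like model of acetonitrile is estimated as the one in the gas phase plus 0.9 kcal/mol, the margin being 0.8 kcal/mol, the farthest that the span runs from its median; the margin tells how well the one medium's barrier can stand in for the other's, nothing on the continuum model's accuracy; with 0.8 kcal/mol of margin on 0.9 kcal/mol, eight cases of ten share the sign of the shift, while its size runs from +0.1 kcal/mol to +1.5 kcal/mol. Taking this step as the case, 15.0 kcal/mol plus 0.9 kcal/mol is 15.9 kcal/mol; the calculation in the conductor-like model of acetonitrile gives 15.4 kcal/mol; the gap, 0.5 kcal/mol, lies inside the margin; without the 0.9 kcal/mol of the rule the gap is 0.4 kcal/mol, the smaller of the two: here the 0.9 kcal/mol takes the estimate further off. The def2-SVP basis is too small for the bonds of oxidised sulfur. With the geometries unchanged, a better level, ωB97M-V/def2-TZVP, gives this step a gas-phase barrier of 25.0 kcal/mol.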